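Let us put the step on the board: `C[C@H:1]1[CH:2]=[C:7](c2ncco2)[CH2:5][N:9]=[N:3]1>>C/[CH:1]=[CH:2]/[C:7](c1ncco1)=[CH2:5].[N:9]#[N:3]`. The forecaster reasoned that dinitrogen would be an extraordinarily stable fragment to lose, and that the diene would gain conjugation with the oxazole ring on C7.

Before we follow that thought, let us read the drawing. We have a six-membered ring with two nitrogens side by side, joined by a double bond. C1 carries the methyl group and sits next to N3. C5 is a methylene and sits next to N9. C2 and C7 are joined by the ring's carbon-carbon double bond, and C7 carries the oxazole ring. Going across the arrow, C1-N3 and C5-N9 break, C1-C2 and C7-C5 rise to double bonds, C2-C7 drops to a single bond, and N9-N3 leaves as the triple bond of dinitrogen. The oxazole ring and the methyl group stay as drawn.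

The step drawn here, read from left to right, is a retro-Diels-Alder loss of dinitrogen from a 3,6-dihydropyridazine to a diene.

We now follow the forecaster's chain of thought toward three things: the height of the barrier, the two stretched lengths and the place of the saddle point on the path. The forecaster judged the driving force to be very large. It reasoned that so strongly exothermic a loss should have an early transition state. It expected the two breaking bonds to be loosened but still interacting there. It reasoned that the stability of dinitrogen should pull the barrier down as well. The forecaster argued that the two lengths should differ. It reasoned that the methyl group should stabilise any partial radical or cationic character on the secondary carbon C1. It expected little help for the methylene C5 from the oxazole ring on C7, which would sit at the central position of the incipient allyl system. The forecaster concluded that C1-N3 should stretch further than C5-N9.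

Now we let the calculation speak, starting with the energies. Barriers are counted from the reactant at its lowest located minimum; unless something else is named they are given in electronic energy, in the gas phase, at ωB97X-D/def2-TZVP//B3LYP-D3(BJ)/def2-SVP. For the whole step we have a reaction energy in electronic energy between the separate, relaxed molecules of the two sides at ωB97X-D/def2-TZVP//B3LYP-D3(BJ)/def2-SVP in the gas phase that comes to -32.3 kcal/mol.

We can ask next what a surrounding continuum does. Going from the gas phase to the SMD (solvation model based on density) continuum model of acetonitrile at B3LYP-D3(BJ)/def2-SVP, in electronic energy, raises the barrier, counted from the reactant at its lowest located minimum, by 2.2 kcal/mol. Going from the gas phase to the SMD (solvation model based on density) continuum model of toluene at B3LYP-D3(BJ)/def2-SVP, in electronic energy, raises the barrier, counted from the reactant at its lowest located minimum, by 1.2 kcal/mol.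

Now the height of the climb, across the methods we have. With the saddle point and the minima on both sides kept as optimised at B3LYP-D3(BJ)/def2-SVP, the barrier in electronic energy above the reactant at its lowest located minimum in the gas phase comes to 9.4 kcal/mol at B3LYP-D3(BJ)/def2-SVP, 11.6 kcal/mol at M06-2X/def2-TZVP, 11.8 kcal/mol at PBE0-D3(BJ)/def2-TZVP, 13.3 kcal/mol at ωB97X-D/6-311+G(d,p) and 13.3 kcal/mol at ωB97X-D/def2-TZVP. The blind forecast of 25.0 kcal/mol for the barrier in electronic energy above the reactant at its lowest located minimum at ωB97X-D/def2-TZVP//B3LYP-D3(BJ)/def2-SVP in the gas phase was 11.7 kcal/mol too high.

On to the lengths, beginning at the end of the ring that carries the methyl group. The calculation has a C1-N3 distance of 1.52 Å at the reactant end of the path, then a C1-N3 distance of 1.90 Å at the transition state. The forecast of 2.22 Å for C1-N3 was 0.32 Å too long.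

The methylene end of the ring comes next. There the optimised structures have a C5-N9 distance of 1.50 Å at the reactant end of the path, then a C5-N9 distance of 1.74 Å at the transition state. The forecast of 2.06 Å for C5-N9 was 0.32 Å too long.

A second measure goes on the board now: the charges are IAO charges and the bond orders are of Wiberg's kind, in the IAO basis, at B3LYP-D3(BJ)/def2-SVP. The breaking bonds stand at a C1-N3 bond order of 0.53 at the transition state and a C5-N9 bond order of 0.66. The carbon chain shows a C1-C2 bond order of 1.30, a C7-C5 bond order of 1.20 and a C2-C7 bond order of 1.49. The departing nitrogen pair has an N9-N3 bond order of 2.34. C1-N3 has made 43% of its change in bond order, and C5-N9 has made 31% of its change in bond order. On average the two breaking bonds stand at 37% of their change in bond order. We add a synchronicity of 0.84 at the transition state for the pair. The path runs in one stage. The blind forecast that the transition state would be early holds: the saddle point is early.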